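`C[N+:7](C)(C)[N-:9][C:5](=[O:4])[c:3]1cccnc1`

Three methyl groups sit on N7, which carries the formal positive charge, and its neighbour N9 carries the formal negative charge. N9 is also bonded to the acyl carbon C5, which holds O4 by a double bond, and C5 stands on C3, a carbon of a six-membered pyridine ring. The reaction as drawn is `C[N+:7](C)(C)[N-:9][C:5](=[O:4])[c:3]1cccnc1>>C[N:7](C)C.c1cnc[c:3]([N:9]=[C:5]=[O:4])c1`.

The step drawn here, read from left to right, is a Curtius-type rearrangement of an N-acyl aminimide, the carbon group passing from the acyl carbon to nitrogen as the tertiary amine leaves.

Read from the two sides of the drawing, C3-N9 forms, C3-C5 breaks and N9-N7 breaks. C5-N9 rises to a double bond. The saddle point and the minima on both sides were optimised at B3LYP-D3(BJ)/def2-SVP in the gas phase, and every other level here is a single point on those geometries. How high is the barrier at each level, what is the reaction energy at each, and how far does each barrier stand from the one at the level of the geometry?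

The energies need a common convention. Unless something else is named, an energy here is an electronic energy at B3LYP-D3(BJ)/def2-SVP in the gas phase, and a barrier is counted from the reactant at its lowest located minimum. For the level of the geometry itself, the calculation arrives at a barrier in electronic energy above the reactant at its lowest located minimum at B3LYP-D3(BJ)/def2-SVP in the gas phase that comes to 36.2 kcal/mol.

What do the single points give for the same step? Taking one functional after another, and one basis set after another, the opening entry is a barrier in electronic energy above the reactant at its lowest located minimum at M06-2X/6-31G(d)//B3LYP-D3(BJ)/def2-SVP in the gas phase that comes to 41.8 kcal/mol. The second single point has a barrier in electronic energy above the reactant at its lowest located minimum at M06-2X/def2-TZVP//B3LYP-D3(BJ)/def2-SVP in the gas phase that comes to 40.6 kcal/mol. The third brings a barrier in electronic energy above the reactant at its lowest located minimum at ωB97M-V/def2-TZVP//B3LYP-D3(BJ)/def2-SVP in the gas phase that comes to 39.9 kcal/mol. The fourth comes with a barrier in electronic energy above the reactant at its lowest located minimum at ωB97X-D/6-311+G(d,p)//B3LYP-D3(BJ)/def2-SVP in the gas phase that comes to 39.0 kcal/mol. The fifth stands at a barrier in electronic energy above the reactant at its lowest located minimum at ωB97X-D/def2-TZVP//B3LYP-D3(BJ)/def2-SVP in the gas phase that comes to 38.2 kcal/mol.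

Now the two sides of the step. The level of the geometry has a reaction energy in electronic energy between the separate, relaxed molecules of the two sides at B3LYP-D3(BJ)/def2-SVP in the gas phase that comes to -17.4 kcal/mol. In the same order of single points, the opening entry is a reaction energy in electronic energy between the separate, relaxed molecules of the two sides at M06-2X/6-31G(d)//B3LYP-D3(BJ)/def2-SVP in the gas phase that comes to -11.4 kcal/mol. Next comes a reaction energy in electronic energy between the separate, relaxed molecules of the two sides at M06-2X/def2-TZVP//B3LYP-D3(BJ)/def2-SVP in the gas phase that comes to -15.1 kcal/mol. The third entry is a reaction energy in electronic energy between the separate, relaxed molecules of the two sides at ωB97M-V/def2-TZVP//B3LYP-D3(BJ)/def2-SVP in the gas phase that comes to -13.9 kcal/mol. The fourth is a reaction energy in electronic energy between the separate, relaxed molecules of the two sides at ωB97X-D/6-311+G(d,p)//B3LYP-D3(BJ)/def2-SVP in the gas phase that comes to -15.3 kcal/mol. The fifth is a reaction energy in electronic energy between the separate, relaxed molecules of the two sides at ωB97X-D/def2-TZVP//B3LYP-D3(BJ)/def2-SVP in the gas phase that comes to -18.0 kcal/mol.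

How far, then, does each barrier stand from the one at the level of the geometry? For the opening single point, set against B3LYP-D3(BJ)/def2-SVP, M06-2X/6-31G(d)//B3LYP-D3(BJ)/def2-SVP raises the barrier, counted from the reactant at its lowest located minimum, by 5.6 kcal/mol, both in electronic energy in the gas phase. For the second, set against B3LYP-D3(BJ)/def2-SVP, M06-2X/def2-TZVP//B3LYP-D3(BJ)/def2-SVP raises the barrier, counted from the reactant at its lowest located minimum, by 4.4 kcal/mol, both in electronic energy in the gas phase. For the third, set against B3LYP-D3(BJ)/def2-SVP, ωB97M-V/def2-TZVP//B3LYP-D3(BJ)/def2-SVP raises the barrier, counted from the reactant at its lowest located minimum, by 3.7 kcal/mol, both in electronic energy in the gas phase. For the fourth, set against B3LYP-D3(BJ)/def2-SVP, ωB97X-D/6-311+G(d,p)//B3LYP-D3(BJ)/def2-SVP raises the barrier, counted from the reactant at its lowest located minimum, by 2.8 kcal/mol, both in electronic energy in the gas phase. For the fifth, set against B3LYP-D3(BJ)/def2-SVP, ωB97X-D/def2-TZVP//B3LYP-D3(BJ)/def2-SVP raises the barrier, counted from the reactant at its lowest located minimum, by 2.0 kcal/mol, both in electronic energy in the gas phase.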